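`c1c(Cl)ccc(c1)NC(Nc1sc([cH:1][c:7]1[C:2]([N:4]1[CH2:5]C(=O)NC[CH2:6]1)=[O:3])C(C)(C)C)=O`

The part that moves here is the C2-N4 link, where a carbonyl carbon meets a ring nitrogen. `c1c(Cl)ccc(c1)NC(Nc1sc([cH:1][c:7]1[C:2]([N:4]1[CH2:5]C(=O)NC[CH2:6]1)=[O:3])C(C)(C)C)=O` On the carbonyl side, C2 carries O3 and is bonded to C7 of a thiophene. C1 is the thiophene carbon with a hydrogen on one side of C7, and the thiophene carbon on the other side carries a urea leading out to a chlorophenyl group. A tert-butyl group sits on the thiophene carbon beyond C1. On the nitrogen side, N4 belongs to a piperazinone ring: C5 is the methylene between N4 and the lactam carbonyl, and C6 is the methylene on the other side of N4. The step is a rotation around the carbon-nitrogen bond in a tertiary amide. The numbers further down all belong to one computed path from start to end. Both energies and geometries rest on OrbMol v2, which is a neural network potential. A forecast came first, made from the drawing and the motion alone.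

The forecaster began with the axis, which joins a carbonyl to a ring nitrogen, and reasoned that turning it gave up the donation from N4 into that carbonyl. That price looked cheaper than in a simple dialkyl amide, for several reasons: the electron-rich thiophene at C7 competed with the nitrogen as a donor, the lactam carbonyl next to C5 drew density away from N4, and the gas phase offered nothing around the molecule to stabilise the polar planar amide. The forecaster then supposed that the urea hydrogen on the neighbouring thiophene carbon bonded to O3 and held the carbonyl roughly in the thiophene plane, leaving the piperazinone facing C1 and its hydrogen with some crowding and a modest twist. Part of that strain was taken to ease at the top, which trimmed the barrier a little further. At the top, N4 was pictured pyramidalising and losing conjugation, which stretched the axis. The end states were read as differing only in which ring methylene lay near O3 and which near C1, and were judged nearly equal. The somewhat more acidic hydrogens on C5 favoured contact with O3 while the approaching lactam dipole opposed it, and the forecaster placed the end marginally above the start.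

Now the calculation. Gas-phase electronic energy is meant, measured from the first minimum. The path gives a barrier of 11.8 kcal/mol. The barrier belongs to one initial conformer. For the barrier the guess was 14.5 kcal/mol, 2.7 kcal/mol too high. The same path gives 10.3 kcal/mol for the reverse step. The end lies 1.5 kcal/mol above the start. For end minus start the forecast stood at 0.3 kcal/mol, 1.2 kcal/mol too low.

Next, the geometry. At the outset C6 stands on the side of O3, and at the finish C5 does. At the outset the torsion O3-C2-N4-C6 is about 5°, at the top 58°, at the finish about 140°. The torsion angle O3-C2-N4-C5 moves from about -150° at the outset to -67° at the top and to about -5° at the finish. At the top C6 and C5 straddle the carbonyl plane and lean toward O3. C2-N4 goes from 1.37 Å through 1.44 Å at the top to 1.38 Å. For the axis at the saddle point the guess, 1.44 Å, equals what was computed. The total of the bond angles around N4 goes from 355° at the outset to about 335° at the top and to 352° at the finish.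

Then the atoms beyond the axis. At the outset C2-C7 is 1.47 Å, at the top 1.44 Å, at the finish 1.47 Å. At the outset C2-O3 is 1.24 Å, at the top 1.23 Å, at the finish 1.23 Å. At the outset the departure from flat about C7-C2 is about 25°, at the top about 0°, at the finish about 30°. A turn about C7-C2 comes with the motion. The potential was trained to match ωB97M-V with def2-TZVPD. One last caveat goes in these notes. Just one of the two ways over the top was computed.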